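Which bonds have to be made and broken between the labelled atoms of `CC(C)(C)/[C:9]([CH+][CH:6]=[CH2:1])=[CH:3]\C>>CC(C)(C)[C:9]1=C[CH+:6][CH2:1][C@@H:3]1C`? As drawn, from left to right, this step is a 4 pi electrocyclic ring closure of a pentadienyl cation. One new bond closes the ring: C1-C3 forms. Does any bond break outright? None does. C1-C6 drops to a single bond. C9-C3 drops to a single bond as well.

Now look at what you start from, `[CH2:1]=[CH:6][CH+]/[C:9](=[CH:3]/C)C(C)(C)C`. It is an open chain of five carbons, and you can walk along it in this order: C1, C6, an unlabelled carbon, C9, C3. C1 is a methylene end, doubly bonded to C6, which bears one hydrogen. The unlabelled carbon in the middle of the chain bears one hydrogen and, as drawn, the formal positive charge. C9 bears the tert-butyl group and no hydrogen, and it is doubly bonded to C3. C3 bears one hydrogen and a methyl group. Across that double bond, the methyl group stands cis to the tert-butyl group as drawn. Which atoms meet? The two ends of the chain: the methylene end C1 and the methyl-bearing end C3.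

And what is new in the product, `C[C@H:3]1[CH2:1][CH+:6]C=[C:9]1C(C)(C)C`? It has a five-membered ring of carbon atoms, closed through C1-C3. C1 is now a ring methylene. C3 is a stereocentre bearing its hydrogen and its methyl group, with its configuration as drawn. C6 bears the formal positive charge, and a double bond joins C9 to the unlabelled carbon.

Counted from the reactant at its lowest located minimum: electronic energies, gas phase, geometries from B3LYP-D3(BJ)/def2-SVP throughout. This step's barrier reads 5.9 kcal/mol at B3LYP-D3(BJ)/def2-SVP and 5.9 kcal/mol at B3LYP-D3(BJ)/def2-TZVP, a move by 0.0 kcal/mol. Of its class 188 steps are computed alike: for them that move has a median of 0.0 kcal/mol, and eight of ten lie between -0.8 kcal/mol and +0.4 kcal/mol: this step lies inside that span. The class's median move, 0.0 kcal/mol, is small: what counts on a next step of this class computed alike is the allowance: the barrier at B3LYP-D3(BJ)/def2-SVP with the median added came within 0.8 kcal/mol of the barrier at B3LYP-D3(BJ)/def2-TZVP in eight of ten or more of these steps. On this step itself 5.9 kcal/mol with the median added gives 5.9 kcal/mol, 0.0 kcal/mol from the 5.9 kcal/mol at B3LYP-D3(BJ)/def2-TZVP: within that allowance; with nothing added the two barriers lie 0.0 kcal/mol apart; this step is one of the 188 steps counted.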